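I read the drawing before anything else: `CO[c:3]1o[cH:6][cH:7][cH:1]1.N#Cc1cccc([CH:2]=[O:9])c1>>CO[C@@:3]12O[C@@H:6]([CH:7]=[CH:1]1)[O:9][C@@H:2]2c1cccc(C#N)c1`. A methoxy group sits on C3. C3 and C6 are the two ring carbons bonded to the ring oxygen of the furan, a ring of five atoms. C6 carries only a hydrogen. On the other side, C2 is the aldehyde carbon, double-bonded to O9, and it bears an aryl ring with a cyano group. Two bonds form: C3-C2 and C6-O9. C2-O9 drops to a single bond. C3-C1 drops to a single bond, and so does C7-C6. C1-C7 rises to a double bond. The transition state is exo, with the reacting atoms in a ring of six atoms.

As drawn, from left to right, this step is a hetero-Diels-Alder reaction of a diene with a heterodienophile.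

How high should this climb be? The forecaster mistakenly reasoned that the methoxy group would make C3 the nucleophilic end of the diene, when this donor in fact makes the far carbon, C6, the nucleophilic end. The forecaster expected the cyano group to make C2 a good acceptor. It reasoned that charge transfer from the furan to the aldehyde would lower the barrier. The forecaster argued that the furan would be a reluctant diene. It thought that a carbonyl pi bond would be a stiffer partner than an alkene.

Where should the step end? The forecaster expected the two new sigma bonds to be strong. It thought that C3 would gain stability from its two oxygens. The forecaster expected the lost ring stabilisation, the bicyclic skeleton and the lost carbonyl pi bond to stand against this. It concluded that the bonds would win and that the step would release energy.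

Now I need numbers, and I fix the convention. Unless the sentence names something else, read every energy as electronic energy at ωB97M-V/def2-TZVP on geometries from B3LYP-D3(BJ)/def2-SVP in the gas phase and every barrier as measured from the separated molecules.

The calculation gives a barrier of 23.7 kcal/mol at ωB97M-V/def2-TZVP//B3LYP-D3(BJ)/def2-SVP in the gas phase, in electronic energy, above the separated molecules. The blind forecast of 22.0 kcal/mol for the barrier in electronic energy above the separated molecules at ωB97M-V/def2-TZVP//B3LYP-D3(BJ)/def2-SVP in the gas phase was 1.7 kcal/mol too low, which counts as a hit.

I move on through the kinds of energy. With the zero-point term I get a barrier of 24.8 kcal/mol at ωB97M-V/def2-TZVP//B3LYP-D3(BJ)/def2-SVP in the gas phase, in electronic energy with zero-point energy, above the separated molecules. Enthalpy brings a barrier of 24.2 kcal/mol at ωB97M-V/def2-TZVP//B3LYP-D3(BJ)/def2-SVP in the gas phase, in enthalpy, above the separated molecules.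

I take the free energy of activation as the gap in Gibbs free energy between the saddle point and the starting molecules, the quantity that enters a rate constant.

The harmonic treatment comes to a barrier of 38.6 kcal/mol at ωB97M-V/def2-TZVP//B3LYP-D3(BJ)/def2-SVP in the gas phase, in free energy (harmonic, 1 atm), above the separated molecules. Treating the low modes differently, I reach a barrier of 39.3 kcal/mol at ωB97M-V/def2-TZVP//B3LYP-D3(BJ)/def2-SVP in the gas phase, in free energy (low modes after Grimme, 1 atm), above the separated molecules. Then I change the standard state. The harmonic figure becomes a barrier of 36.7 kcal/mol at ωB97M-V/def2-TZVP//B3LYP-D3(BJ)/def2-SVP in the gas phase, in free energy (harmonic, 1 M), above the separated molecules. The low-mode figure becomes a barrier of 37.4 kcal/mol at ωB97M-V/def2-TZVP//B3LYP-D3(BJ)/def2-SVP in the gas phase, in free energy (low modes after Grimme, 1 M), above the separated molecules.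

Next I keep the geometries and change the method. On the geometries optimised at B3LYP-D3(BJ)/def2-SVP, the saddle point's and those of the minima on both sides, the barrier in electronic energy above the separated molecules in the gas phase comes to 22.0 kcal/mol at B3LYP-D3(BJ)/def2-SVP, 30.3 kcal/mol at B3LYP/6-31G(d), 25.2 kcal/mol at ωB97X-D/6-311+G(d,p), 23.4 kcal/mol at ωB97X-D/def2-SVP and 23.7 kcal/mol at ωB97M-V/def2-TZVP.

I go through the shifts one at a time. I note that in electronic energy in the gas phase, the change from B3LYP-D3(BJ)/def2-SVP to B3LYP/6-31G(d)//B3LYP-D3(BJ)/def2-SVP raises the barrier, counted from the separated molecules, by 8.3 kcal/mol. I also note that in electronic energy in the gas phase, the change from B3LYP-D3(BJ)/def2-SVP to ωB97X-D/6-311+G(d,p)//B3LYP-D3(BJ)/def2-SVP raises the barrier, counted from the separated molecules, by 3.2 kcal/mol. The last one: in electronic energy in the gas phase, the change from B3LYP-D3(BJ)/def2-SVP to ωB97X-D/def2-SVP//B3LYP-D3(BJ)/def2-SVP raises the barrier, counted from the separated molecules, by 1.4 kcal/mol.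

Now I ask where the step leads. The path has an 8.3 kcal/mol reaction energy at ωB97M-V/def2-TZVP//B3LYP-D3(BJ)/def2-SVP in the gas phase, in electronic energy, between the minima at the two ends of the path. The geometry method has a 16.2 kcal/mol reaction energy at B3LYP-D3(BJ)/def2-SVP in the gas phase, in electronic energy, between the minima at the two ends of the path. The step shows a -0.5 kcal/mol reaction energy at ωB97M-V/def2-TZVP//B3LYP-D3(BJ)/def2-SVP in the gas phase, in electronic energy, between the separate, relaxed molecules of the two sides. The blind forecast of -8.0 kcal/mol for the reaction energy in electronic energy between the separate, relaxed molecules of the two sides at ωB97M-V/def2-TZVP//B3LYP-D3(BJ)/def2-SVP in the gas phase was 7.5 kcal/mol too low.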